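What I look at is the groups on the reacting atoms, and the step as drawn is `C/[CH:7]=[CH:1]\[C:4](=[O:5])[NH:3]N>>C[C@H:7]([CH:1]=[C:4]=[O:5])[NH:3]N`. Its class: steps of two public data sets, computed anew, in which bonds between the same elements form, break and change their order in the same pattern. The starting material is an acyl hydrazide built on a four-carbon chain. C7 is an alkene carbon that carries a methyl group and one hydrogen. C1, its partner in the double bond, carries one hydrogen and is joined to the carbonyl carbon C4. The double bond is drawn cis, with the methyl group and C4 on the same side of it. C4 bears the carbonyl oxygen O5 and is joined to N3. N3 carries one hydrogen and a terminal amino group.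

Between the two drawings, one nitrogen changes carbons. N3-C4 breaks and N3-C7 forms, and N3 takes its hydrogen and its amino group along. C1-C7 drops to a single bond. C4-C1 rises to a double bond. C4-O5 is drawn as a double bond on both sides. No hydrogen changes place, and the methyl group stays on C7. At the saddle point four of the five labelled atoms, N3, C4, C1 and C7, form a ring, and C4-O5 lies outside it. The product is a ketene: C4 now bears just C1 and O5, with a double bond to each, and C7 is a stereocentre, drawn as one hand, that carries the methyl group, a hydrogen, N3 and C1.

Geometries from B3LYP-D3(BJ)/def2-SVP; on them electronic energies in the gas phase, barriers from the minimum at the reactant end of the path. At M06-2X/def2-TZVP this step's barrier is 58.6 kcal/mol, at ωB97M-V/def2-TZVP 57.2 kcal/mol: a move by -1.4 kcal/mol. The class's own record, 181 steps computed alike: a median move of -1.5 kcal/mol, eight of ten from -2.2 kcal/mol to -0.9 kcal/mol: this step lies inside that span. The barrier at M06-2X/def2-TZVP with the class's median added came within 0.7 kcal/mol of the barrier at ωB97M-V/def2-TZVP in eight of ten or more of these steps: allow for as much on a next step of the class. For this step too the sum came within the allowance: 57.1 kcal/mol, 0.1 kcal/mol from its barrier at ωB97M-V/def2-TZVP; with nothing added the two barriers lie 1.4 kcal/mol apart; this step is one of the 181 steps counted.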